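`CCC/[C:3](C)=[S+:2]/[O-:6].CC(C)[C:1]#[CH:9]>>CCC[C@@:3]1(C)[S:2][O:6][CH:9]=[C:1]1C(C)C`

`CCC/[C:3](C)=[S+:2]/[O-:6].c1coc([C:1]#[CH:9])c1>>CCC[C@@:3]1(C)[S:2][O:6][CH:9]=[C:1]1c1ccco1`

The two reactions shown share their class: either one, taken from left to right as drawn, is a 1,3-dipolar cycloaddition of a sulfine (a thiocarbonyl oxide) to an alkyne.

One group separates the two structures: C1 of the alkyne bears an isopropyl group in the isopropyl member and a 2-furyl group, joined through the ring carbon next to the furan oxygen, in the 2-furyl member. On the left-hand side of each reaction stand two separate molecules. One is the sulfine, in which C3 carries a methyl and a propyl group and a double bond to S2, and S2 carries O6, with the positive charge on S2 and the negative charge on O6. The other is the terminal alkyne, with a triple bond between C1 and C9 and a hydrogen on C9. On the right-hand side stands one molecule, a five-membered ring running C3, S2, O6, C9, C1. Two bonds form, C3-C1 and O6-C9. Of the bonds drawn on the left-hand side, none is gone: C3-S2 drops to a single bond, C1-C9 is a double bond in the ring, and S2 and O6 carry no charge. The changed group sits directly on C1, an atom whose bonds change; on the right-hand side C1 is the ring carbon bonded to C3 and C9.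

Gas phase and electronic energy are common to the four reaction energies; one definition serves both members: right-hand side less left-hand side, taken between the separate, relaxed molecules of the two sides; reactants and products keep the structures optimised at B3LYP-D3(BJ)/def2-SVP, at whichever level their energy is computed; two reaction energies within 1.0 kcal/mol of each other are too close to call; otherwise the more negative one is named as the lower.

At B3LYP-D3(BJ)/def2-SVP, -56.7 kcal/mol is computed as the reaction energy of the isopropyl member, -61.1 kcal/mol as that of the 2-furyl member: a difference of 4.4 kcal/mol, and the 2-furyl member lies lower.

At ωB97M-V/def2-TZVP the isopropyl member shows a reaction energy of -45.3 kcal/mol, the 2-furyl member one of -49.7 kcal/mol; the two differ by 4.4 kcal/mol, with the 2-furyl member the lower.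

The difference, the 2-furyl member's reaction energy less the isopropyl member's, is itself a reaction energy: that of a formal exchange, the 2-furyl member's reaction run forwards and the isopropyl member's run backwards.

From B3LYP-D3(BJ)/def2-SVP to ωB97M-V/def2-TZVP, +11.4 kcal/mol is the shift of the isopropyl member's reaction energy and +11.4 kcal/mol that of the 2-furyl member's; the difference is -4.4 kcal/mol both times: unchanged to the tenth.

From 461 reactions of this class 566 pairs were formed and counted: 0.6 kcal/mol is the median size of a difference's change, 11.6 kcal/mol that of a reaction energy's shift; in eight pairs out of ten the change is 1.8 kcal/mol or less; for the 435 pairs that can be ranked at B3LYP-D3(BJ)/def2-SVP, the ranking at ωB97M-V/def2-TZVP is the same in 374, reversed in none and too close to call in 61; this pair is part of that count.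

For one more pair from the class, the difference at B3LYP-D3(BJ)/def2-SVP serves as the estimate at ωB97M-V/def2-TZVP, to within 1.8 kcal/mol eight times out of ten; the lower member stays the lower in 374 of 435 pairs that can be ranked; one reaction energy alone shifts by 11.6 kcal/mol in the median, at least double the 0.6 kcal/mol of a difference; the counts compare one setting with the other and give no verdict on either level.

In this pair the difference is the same to the tenth at both settings, within the rule's 1.8 kcal/mol; and the 2-furyl member keeps the lower reaction energy from B3LYP-D3(BJ)/def2-SVP to ωB97M-V/def2-TZVP.

How often such an estimate holds was counted on some computed cases of the class; for further cases it may hold less often.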